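`C[C:5](c1cccc(C(F)(F)F)c1)=[O+:4][BH3-:7]`

The bond to be made is H7-C5 and the bond to be broken is B7-H7, as the labelled reaction shows: `C[C:5](c1cccc(C(F)(F)F)c1)=[O+:4][BH3-:7]>>C[C@H:5](c1cccc(C(F)(F)F)c1)[O:4][BH2:7]`. As drawn, from left to right, this step is a hydride shift from boron to carbon in the Lewis adduct of a borane and a carbonyl compound. On the reactant side stands a neutral adduct in which O4, the oxygen of an aryl methyl ketone, is bonded to the boron atom B7. As drawn, it bears two formal charges, a positive one on O4 and a negative one on B7. B7 carries three hydrogens, and H7 is one of them. C5, the carbonyl carbon, is double-bonded to O4 and has two further neighbours, a methyl group and a benzene ring. That ring bears a trifluoromethyl group meta to the ring carbon attached to C5. On the product side stands a neutral alkoxyborane with no formal charges. H7 passes from B7 to C5, and C5-O4 drops to a single bond. C5 then bears four different substituents, namely the former H7, O4, the methyl group and the aryl ring, and is drawn as a stereocentre with one defined configuration. O4 links C5 to B7, and B7 holds two hydrogens besides O4. Reaction energies are differences between the reactant and the product, each at its lowest located minimum; the two levels differ in how the energy is computed, not in the structures: the geometries are those of B3LYP-D3(BJ)/def2-SVP; all energies are electronic energies in the gas phase. The reaction energy of this step is -30.0 kcal/mol at B3LYP-D3(BJ)/def2-SVP, -29.9 kcal/mol at B3LYP-D3(BJ)/def2-TZVP: a shift of +0.1 kcal/mol. Within the class, over 253 counted steps, the shift has a median of +1.1 kcal/mol, eight of ten from +0.3 kcal/mol to +1.5 kcal/mol; among those counted, this step lies under that span. For a further step in this class, the class's rule gives that step's reaction energy at B3LYP-D3(BJ)/def2-TZVP as the one at B3LYP-D3(BJ)/def2-SVP plus 1.1 kcal/mol, allowing 0.8 kcal/mol, as far as that span reaches from the median; such a margin covers the move from one level to the other and says nothing of the error left at the second. For this step the rule yields -30.0 kcal/mol plus 1.1 kcal/mol, that is -28.9 kcal/mol; the calculation at B3LYP-D3(BJ)/def2-TZVP has -29.9 kcal/mol; the two values lie 1.0 kcal/mol apart, outside the margin.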